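2-chlorophenyl member: `C[Se@@:4](=[O:1])[CH2:6]/[CH:2]=[CH:3]/c1ccccc1Cl>>C[Se:4][O:1][C@H:3](c1ccccc1Cl)[CH:2]=[CH2:6]`

2-furyl member: `C[Se@@:4](=[O:1])[CH2:6]/[CH:2]=[CH:3]/c1ccco1>>C[Se:4][O:1][C@H:3](c1ccco1)[CH:2]=[CH2:6]`

Each of the two reactions drawn here, read from left to right, is a [2,3]-sigmatropic rearrangement of an allylic sulfoxide or selenoxide (the Mislow-Evans type).

One thing changes between the two structures: the ring on C3. In the 2-chlorophenyl member it is a benzene ring with chlorine on the carbon next to the point of attachment; in the 2-furyl member it is a furan ring, joined to C3 through the carbon next to the ring oxygen. Everything else is shared. Each reactant is a selenoxide: Se4 carries a methyl group, O1 and an allyl chain made of C6, C2 and C3, with the methylene end C6 bound to selenium and a trans double bond between C2 and C3. In both reactions C3-O1 forms and C6-Se4 breaks. C2-C6 rises to a double bond, while C3-C2 and Se4-O1 each drop to a single bond. At the transition state the reacting atoms Se4, O1, C3, C2 and C6 form a ring of five atoms. The changed group sits directly on C3, an atom that gains a bond. In each product O1 bridges Se4 and C3, selenium keeps its methyl group, and C3 is a stereocentre carrying hydrogen, the ring and a vinyl group.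

The geometries come from B3LYP-D3(BJ)/def2-SVP for both levels; all barriers here are electronic energies in the gas phase; two barriers that lie 1.0 kcal/mol or less apart count as too close to call; a barrier means, for both members, the height above the reactant at its lowest located minimum.

The 2-chlorophenyl member's barrier stands at 9.6 kcal/mol and the 2-furyl member's at 11.5 kcal/mol at B3LYP/def2-SVP: the 2-chlorophenyl member has the lower barrier, by 1.9 kcal/mol.

At B3LYP-D3(BJ)/def2-SVP one finds a barrier of 8.1 kcal/mol for the 2-chlorophenyl member and of 10.8 kcal/mol for the 2-furyl member; the gap is 2.7 kcal/mol, and the lower barrier is the 2-chlorophenyl member's.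

From B3LYP/def2-SVP to B3LYP-D3(BJ)/def2-SVP the 2-chlorophenyl member's barrier moves by -1.5 kcal/mol and the 2-furyl member's by -0.7 kcal/mol; the gap between the two, counted as the 2-furyl member's barrier less the 2-chlorophenyl member's, changes from +1.9 kcal/mol to +2.7 kcal/mol, by 0.8 kcal/mol.

For the 156 pairs counted in this class, which 125 reactions make up, a single barrier moves by a median of 0.9 kcal/mol, the gap of a pair by a median of 0.5 kcal/mol, signs left aside; eight of ten gaps stay within 1.6 kcal/mol; counted over the 88 pairs whose gap is called at B3LYP/def2-SVP: the same order at B3LYP-D3(BJ)/def2-SVP in 72, the other order in none, too close to call in 16; this pair is among those counted.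

Should a further pair of this class come up, the gap at B3LYP-D3(BJ)/def2-SVP is usually found within 1.6 kcal/mol of the gap at B3LYP/def2-SVP; the barriers themselves move somewhat further: 0.9 kcal/mol in the median against 0.5 kcal/mol, less than twice as far; these numbers leave aside how near either level comes to the truth.

With 0.8 kcal/mol, the move of this pair's gap lies within the allowance of 1.6 kcal/mol; and the order stands: the lower barrier is the 2-chlorophenyl member's at B3LYP/def2-SVP and at B3LYP-D3(BJ)/def2-SVP.

How often such an estimate holds was counted on some computed cases of the class; for further cases it may hold less often.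

On the same geometries the more reliable ωB97M-V/def2-TZVP gives barriers of 17.2 kcal/mol for the 2-chlorophenyl member and 19.3 kcal/mol for the 2-furyl member.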